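The question is how high the barrier of the boat path in `FC(F)(F)[C:7]([CH2:4][C@@H:9](c1ccccc1)[CH:6]=[CH2:5])=[CH2:2]>>FC(F)(F)[C:7](=[CH2:4])[CH2:2][CH2:5]/[CH:6]=[CH:9]\c1ccccc1` stands, how long the breaking and forming bonds are at the transition state, and where that transition state lies between the two ends of the path.

The forecaster could see the two structures and the bonds that change, and it could see no number of the calculation. As drawn, from left to right, this step is a Cope rearrangement. In the drawing, C9 carries the phenyl ring, the vinyl group made of C6 and C5, and the methylene carbon C4. C4 links C9 to C7, and C7 carries the trifluoromethyl group and the methylene end C2. C9-C4 breaks and C5-C2 forms. C5-C6 drops to a single bond, C7-C2 drops to a single bond, C6-C9 rises to a double bond and C4-C7 rises to a double bond. The reacting atoms form a ring of six atoms, and its shape is a boat.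

The forecaster reasoned that a boat would hold the two allyl halves eclipsed. It expected the central carbons C7 and C6 to face each other and to repel. It thought this repulsion should raise the barrier. The forecaster reasoned that the phenyl group on C9 would weaken the breaking bond and would lower the barrier somewhat. The forecaster expected only a mild effect from the trifluoromethyl group on C7. The forecaster judged these effects together and expected one figure for the barrier. It guessed a length for the breaking bond C9-C4 and another for the forming bond C5-C2. The forecaster pictured a fairly synchronous transition state with both bonds stretched. It concluded that this transition state would be central.

Where energies are concerned, unless something else is named, an energy here is a free energy (low modes after Grimme, 1 atm) at ωB97M-V/def2-TZVP on geometries from B3LYP-D3(BJ)/def2-SVP in the gas phase, and a barrier is counted from the reactant at its lowest located minimum. The path has a single stage. The step as a whole comes to a -0.8 kcal/mol reaction energy in free energy (low modes after Grimme, 1 atm) between the separate, relaxed molecules of the two sides at ωB97M-V/def2-TZVP//B3LYP-D3(BJ)/def2-SVP in the gas phase. The height of the path comes out as a 45.1 kcal/mol barrier in free energy (low modes after Grimme, 1 atm) above the reactant at its lowest located minimum at ωB97M-V/def2-TZVP//B3LYP-D3(BJ)/def2-SVP in the gas phase. The blind forecast of 36.0 kcal/mol for the barrier in free energy (low modes after Grimme, 1 atm) above the reactant at its lowest located minimum at ωB97M-V/def2-TZVP//B3LYP-D3(BJ)/def2-SVP in the gas phase lies 9.1 kcal/mol under the calculated value.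

Now the bond that breaks. The path opens with C9-C4 at 1.55 Å at the reactant end of the path, and the saddle point shows C9-C4 at 2.24 Å at the transition state. The forecast of 2.10 Å for C9-C4 is 0.14 Å shorter than the calculated value and counts as a hit.

Next comes the new bond. The path closes with C5-C2 at 1.53 Å at the product end of the path, and the saddle point shows C5-C2 at 2.28 Å at the transition state. The forecast of 2.20 Å for C5-C2 is 0.08 Å shorter than the calculated value and counts as a hit. In direct comparison, C9-C4 at the transition state, 2.24 Å, is shorter than C5-C2, 2.28 Å. The motion across the saddle point carries a single imaginary frequency of 456i cm-1. Of the stretching of the two forming and breaking bonds in the imaginary mode, C5-C2 makes up 52%.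

The remaining question is how far the bonds have come, and for it by bond order is meant the Wiberg bond order in the IAO basis, by charge the IAO charge, at B3LYP-D3(BJ)/def2-SVP. The carbons of the two sigma bonds carry charges as well. C9 opens the path with -0.10 e on C9 at the reactant end of the path, and the saddle point has -0.12 e on C9 at the transition state. C5 opens it with -0.30 e on C5 at the reactant end of the path, and the saddle point has -0.27 e on C5 at the transition state. The two sigma bonds themselves stand at a bond order of 0.35 for C5-C2 and a bond order of 0.39 for C9-C4. Among the other four bonds, the calculation has a bond order of 1.39 for C6-C9 and a bond order of 1.42 for C4-C7. Beside these stand a bond order of 1.53 for C5-C6 and a bond order of 1.46 for C7-C2. C5-C2 stands at 35% of its change in bond order, and C9-C4 stands at 61% of its change in bond order. The two forming and breaking bonds have made 48% of their change in bond order on average. At the transition state, C5-C2 is less advanced than C9-C4. The blind forecast that the transition state would be central holds: this is a central transition state.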